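Start with what the two paths share. Both begin from the same pair of molecules, `C1CO[B:9]([CH2:2][CH:3]=[CH2:6])O1` and `FC(F)C[CH:5]=[O:7]`. The boron molecule has B9 in a ring of five atoms, and B9 carries an allyl group through C2. That group ends in a double bond between C3 and C6. The other molecule is an aldehyde: C5 is double-bonded to O7, and a chain with two fluorines hangs on C5.

Now I write the step out: `C1CO[B:9]([CH2:2][CH:3]=[CH2:6])O1.FC(F)C[CH:5]=[O:7]>>FC(F)C[C@H:5]([CH2:6][CH:3]=[CH2:2])[O:7][B:9]1OCCO1`. I read the bonds off it. C6-C5 forms. B9-O7 forms. C2-B9 breaks. That makes two new bonds and one lost. C3-C2 rises to a double bond. C6-C3 drops to a single bond. O7-C5 drops to a single bond as well. The allyl group was held through C2, and in the product it is held through C6. Boron ends up on oxygen.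

I walk around the reacting atoms: B9, C2, C3, C6, C5, O7. They form a ring of six atoms at the transition state, on both paths.

Here is the fork. The bonds are the same on both paths, and the paths go by name: chair and boat. The chair path ends at `[CH2:2]=[CH:3][CH2:6][C@@H:5](CC(F)F)[O:7][B:9]1OCCO1`. The boat path ends at `[CH2:2]=[CH:3][CH2:6][C@H:5](CC(F)F)[O:7][B:9]1OCCO1`. I compare the two drawings. C5 now carries four different groups, and the two drawings are mirror images, but the hand drawn is arbitrary: each path gives both enantiomers.

Three things are open. How far has each bond come at each transition state? How high is each barrier? Which distance goes along with the barrier?

I fix one convention before I talk about progress: the bond orders are of Wiberg's kind, in the IAO basis, at B3LYP-D3(BJ)/def2-SVP.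

I take the chair now. Its optimised structure has 2.31 Å for C6-C5 and 1.58 Å for B9-O7 and 1.69 Å for C2-B9 at the chair transition state. Which bond has come further there? At the chair transition state, B9-O7 is further along than C6-C5, and at the chair transition state, C2-B9 is less advanced than B9-O7.

Now the boat, with the same questions. The calculation has 2.30 Å for C6-C5 and 1.54 Å for B9-O7 and 1.76 Å for C2-B9 at the boat transition state. At the boat transition state, C6-C5 is less advanced than B9-O7, and at the boat transition state, B9-O7 is further along than C2-B9.

Both transition states are in hand, and I move to the energies. Unless something else is named, an energy here is an electronic energy at ωB97M-V/def2-TZVP on geometries from B3LYP-D3(BJ)/def2-SVP in the gas phase, and a barrier is counted from the separated molecules. I set the two barriers side by side. In the calculation, going from the boat path to the chair path lowers the barrier in electronic energy above the separated molecules at ωB97M-V/def2-TZVP//B3LYP-D3(BJ)/def2-SVP in the gas phase by 7.6 kcal/mol, from 11.8 kcal/mol to 4.2 kcal/mol. I can state the verdict now: the chair path is favoured over the boat path, of the paths computed.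

What about the barriers at the level of the geometries? There, the barrier in electronic energy above the separated molecules at B3LYP-D3(BJ)/def2-SVP in the gas phase on the chair path, -2.1 kcal/mol, is lower than that on the boat path, 5.5 kcal/mol.

And the two products, how do they compare? The reaction energy in electronic energy between the separate, relaxed molecules of the two sides at ωB97M-V/def2-TZVP//B3LYP-D3(BJ)/def2-SVP in the gas phase on the boat path, -43.6 kcal/mol, and that on the chair path, -43.6 kcal/mol, are about the same.

I return to the transition states and ask what sets them apart. One comparison clears the ground: the two paths are about the same in the C6-C5 distance, the mean share of their change in bond order that the three forming and breaking bonds have made and the synchronicity, all at the transition state. That leaves the two bonds at boron, and I take them in turn. For the new bond to oxygen, B9-O7 at the chair transition state, 1.58 Å, is longer than that bond at the boat transition state, 1.54 Å. For the old bond to carbon, C2-B9 at the chair transition state, 1.69 Å, is shorter than that bond at the boat transition state, 1.76 Å.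

And the C2-B9 distance at the transition state, how does it go with the barrier?

In this pair the lower barrier in electronic energy above the separated molecules at ωB97M-V/def2-TZVP//B3LYP-D3(BJ)/def2-SVP in the gas phase goes with the shorter C2-B9 distance at the transition state.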